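Groups on the reacting atoms, read straight off the drawing: `COC(=O)[N-:4]/[N+:3](C)=[N:7]/C.C[Se][CH:5]=[CH2:1]>>COC(=O)[N:4]1[N:3](C)[N:7](C)[C@@H:5]([Se]C)[CH2:1]1`. Take the three-nitrogen chain. N4 at one end bears the ester group, a methoxycarbonyl, and carries the formal negative charge. N3 in the middle bears a methyl group and the formal positive charge. N7 at the other end bears a methyl group too and is joined to N3 by a double bond. The partner is neutral overall, then, with opposite formal charges on two neighbouring nitrogens.

Now the other partner, a vinyl group on selenium. C5 is the inner alkene carbon: it carries one hydrogen and the selenium, and the selenium carries a methyl group. C1 is the methylene end, with two hydrogens and C5 as its only other neighbour.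

What pairs with what? The chain has two ends, N4 and N7, and the alkene has two ends, C1 and C5. In the product as drawn, the methyl-bearing N7 is bonded to the selenium-bearing C5, and the ester-bearing N4 is bonded to the methylene carbon C1. So N7-C5 forms and N4-C1 forms: two new bonds. N7-N3 drops to a single bond, and C5-C1 drops to a single bond. Nothing leaves; every atom of both partners is still there in the product.

Walk around the product: N4, N3, N7, C5, C1, then back to N4. That is a five-membered ring of three nitrogens and two carbons. Each nitrogen in it has three single bonds and no formal charge, so the charges drawn on N4 and N3 are gone. The ester group is still on N4, the methyl groups are still on N3 and N7, and the methylseleno group is still on C5, which is a stereocentre in the product as drawn.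

Energies are electronic, at B3LYP-D3(BJ)/def2-SVP; the barrier is counted from the complex of the two partners; each number in a solvent rests on single points at the gas-phase geometries and is set against the gas phase; 0.5 kcal/mol or less counts as about the same. For the endo transition state of this addition, the calculation gives a barrier of 17.8 kcal/mol in the gas phase. The conductor-like model raises the barrier by 1.4 kcal/mol in acetonitrile and raises it by 0.7 kcal/mol in toluene. SMD raises the barrier by 1.0 kcal/mol in acetonitrile and raises it by 0.1 kcal/mol in toluene: the second counts as about the same as in the gas phase. The two continuum models part most for toluene: SMD gives a barrier 0.6 kcal/mol lower than the conductor-like model. By charge is meant the IAO charge. The labelled atoms are N4, N3 and N7 of the chain and C5 and C1 of the vinyl group; at them N7-C5 forms, N4-C1 forms, N7-N3 drops to a single bond and C5-C1 drops to a single bond. The labelled atoms bear 0.30 e less charge, whatever its sign, at the transition state than at the reactant end of the path. Take 100 steps computed alike whose labelled atoms bear over 0.10 e less charge, signs aside, at the transition state: acetonitrile in the conductor-like model lowers the barrier in 31 of them, leaves it about the same in 35 and raises it in 34; this step is among the 34 with the higher barrier; in SMD acetonitrile raises this step's barrier.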